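On the board we have two molecules: a chain in which a positively charged oxygen sits between two nitrogens that each bear a methyl group, one of them drawn with a negative charge, and beside it dimethylamine with its single bond from nitrogen to hydrogen.

`C/[N:7]=[O+:9]/[N-:6]C.C[NH:2]C>>C[NH:7][O:9][N:6](C)[N:2](C)C`

As drawn, N6-N2 forms, N7-H2 forms and N2-H2 breaks, which gives one open chain. For the starting point, at the reactant end of the path the two partners lie side by side in one complex.

In e, and in the order reactant end of the path, transition state, product end, the named atoms bear these IAO charges, at B3LYP-D3(BJ)/def2-SVP: N6 -0.14, -0.03, 0.00; N2 -0.40, -0.19, -0.14; H2 0.24, 0.24, 0.24; N7 -0.18, -0.33, -0.21; O9 0.06, -0.14, -0.27.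

N7 is the nitrogen drawn with a double bond to the oxygen, with a methyl group on its other side, and it is the atom that receives H2; of the three places it is at the transition state that N7 is most negative: by 0.15 e against the reactant end of the path, by 0.12 e against the product end. O9 is the central oxygen of the chain, drawn with the positive charge between N7 and N6, and on the way to the transition state O9 has become more negative by 0.20 e: the largest such shift among the named atoms. N2 is the amine nitrogen with its two methyl groups, and the largest shift toward positive charge among the named atoms on the way to the transition state is N2's: 0.21 e.

Once more in the order reactant end of the path, transition state, product end, the bonds that change have these Wiberg orders (IAO basis, at B3LYP-D3(BJ)/def2-SVP): N6-N2 0.01, 0.50, 1.04; N7-H2 0.03, 0.34, 0.91; N2-H2 0.88, 0.57, 0.00; N6-O9 1.31, 1.22, 0.91. N7-O9 changes too: as drawn, it drops from a double to a single bond.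

The synchronicity at the transition state is 0.90: it is counted only over the bonds that form or break (N6-N2, N7-H2 and N2-H2), not over those that only change their order, and 1 would mean that all of them have gone through the same share of their change in bond order.

Apart from the moving hydrogen, N2 is the one atom of our drawing at which a forming and a breaking bond meet. The Wiberg orders of an atom's own changing bonds, summed at the reactant end of the path, then at the transition state, then at the product end: N2 (N6-N2 and N2-H2): 0.89, 1.07, 1.04, with a value at the transition state that is neither its lowest nor its highest by as much as 0.10.

For the amine nitrogen and its hydrogen adding across the two ends of the chain, we get a barrier in electronic energy above the separated molecules at ωB97M-V/def2-TZVP//B3LYP-D3(BJ)/def2-SVP in the gas phase that comes to 13.2 kcal/mol.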